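Read the groups off the drawing: `N#CC/[CH:7]=[S+:3]/[O-:6].COC(=O)[C:9]#[C:2]C(F)(F)F>>COC(=O)[C:9]1=[C:2](C(F)(F)F)[C@H:7](CC#N)[S:3][O:6]1`.

C7 carries one hydrogen and a cyanomethyl group, and it is doubly bonded to S3. S3 carries a formal positive charge and holds O6, which carries a formal negative charge. In the alkyne, C2 bears the trifluoromethyl group and C9 bears the methyl ester group.

Which bonds must change? C7-C2 and O6-C9 are the two new bonds. C7-S3 drops to a single bond, and C2-C9 goes from the triple bond of the alkyne to the double bond of the product. The product holds a ring of five atoms: C7, S3, O6, C9 and C2.

The step drawn here, read from left to right, is a 1,3-dipolar cycloaddition of a sulfine (a thiocarbonyl oxide) to an alkyne.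

Where do the structures come from? The saddle point and the minima on both sides were optimised at B3LYP-D3(BJ)/def2-SVP, and every other level here is a single point on those geometries. At the saddle point, the reacting atoms form a ring of five atoms.

How high is the barrier, and how much energy separates the two sides of the arrow? Unless something else is named, an energy here is an electronic energy at B3LYP-D3(BJ)/def2-SVP in the gas phase, and a barrier is counted from the separated molecules. The step has a barrier of 3.8 kcal/mol in electronic energy above the separated molecules at B3LYP-D3(BJ)/def2-SVP in the gas phase. Between its two sides lies a reaction energy of -73.6 kcal/mol in electronic energy between the separate, relaxed molecules of the two sides at B3LYP-D3(BJ)/def2-SVP in the gas phase.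

What do these two numbers become at PBE0-D3(BJ)/def2-TZVP? The single point there gives a barrier of 11.7 kcal/mol in electronic energy above the separated molecules at PBE0-D3(BJ)/def2-TZVP//B3LYP-D3(BJ)/def2-SVP in the gas phase. Going from B3LYP-D3(BJ)/def2-SVP to PBE0-D3(BJ)/def2-TZVP//B3LYP-D3(BJ)/def2-SVP, in electronic energy in the gas phase, raises the barrier, counted from the separated molecules, by 7.9 kcal/mol. For the two sides of the arrow, the calculation finds a reaction energy of -61.0 kcal/mol in electronic energy between the separate, relaxed molecules of the two sides at PBE0-D3(BJ)/def2-TZVP//B3LYP-D3(BJ)/def2-SVP in the gas phase.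

One level remains open: what does ωB97X-D/def2-SVP give for the same two quantities? The two sides of the arrow stand at a reaction energy of -77.8 kcal/mol in electronic energy between the separate, relaxed molecules of the two sides at ωB97X-D/def2-SVP//B3LYP-D3(BJ)/def2-SVP in the gas phase. The saddle point comes out with a barrier of 9.2 kcal/mol in electronic energy above the separated molecules at ωB97X-D/def2-SVP//B3LYP-D3(BJ)/def2-SVP in the gas phase. Set against the level of the geometries, going from B3LYP-D3(BJ)/def2-SVP to ωB97X-D/def2-SVP//B3LYP-D3(BJ)/def2-SVP, in electronic energy in the gas phase, raises the barrier, counted from the separated molecules, by 5.4 kcal/mol.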